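Let us put the structures on the board and read them before anything else. One reaction, as drawn, is `C=C/[CH:1]=[N+:2](\C)[CH2-:8].CO[C:4]#[CH:6]>>C=C[C@H:1]1[N:2](C)[CH2:8][CH:6]=[C:4]1OC`. Its alkyne is `CO[C:4]#[CH:6]`, with the methoxy group on C4. The other reaction swaps this alkyne for `CS[C:4]#[CH:6]`, with a methylthio group on that same C4. The remaining reactant, `C=C/[CH:1]=[N+:2](/[CH2-:8])C`, is common to both reactions. Nothing else differs. We see that C1-C4 forms and C8-C6 forms, so the varied group stands directly on a reacting atom. C1, N2, C8, C6 and C4 end up in a ring of five atoms.

Now the forecast made from these structures alone. The forecaster reasoned that a dipole of this kind should want an electron-poor alkyne, and that a donor on C4 should be unfavourable in both reactions. The forecaster thought that the oxygen lone pair would overlap well with the triple bond and would enrich C6. That should weaken the key orbital interaction and should add repulsion at the C8-C6 contact. The forecaster judged that the sulfur lone pair would overlap poorly and that sulfur would accommodate charge on C4. The forecaster concluded that the methylthio member would have the lower barrier, and it guessed a gap between the two.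

Unless something else is named, barriers are counted from the separated molecules and given in electronic energy, in the gas phase, at ωB97M-V/def2-TZVP//B3LYP-D3(BJ)/def2-SVP. The blind forecast that the methylthio member would have the lower barrier holds: the barrier in electronic energy above the separated molecules at ωB97M-V/def2-TZVP//B3LYP-D3(BJ)/def2-SVP in the gas phase for the methoxy member, 0.6 kcal/mol, is higher than that for the methylthio member, -2.8 kcal/mol. On the size of the separation, the blind forecast of 2.0 kcal/mol for the gap by which the methylthio member would lie below the other, both barriers taken in electronic energy above the separated molecules at ωB97M-V/def2-TZVP//B3LYP-D3(BJ)/def2-SVP in the gas phase, came out 1.4 kcal/mol too small, which counts as a hit. In the calculation, the barrier in electronic energy above the separated molecules at ωB97M-V/def2-TZVP//B3LYP-D3(BJ)/def2-SVP in the gas phase of the methylthio member lies 3.4 kcal/mol below that of the methoxy member. The calculation adds that the barrier in electronic energy above the separated molecules at B3LYP-D3(BJ)/def2-SVP in the gas phase for the methoxy member, -0.6 kcal/mol, is higher than that for the methylthio member, -5.1 kcal/mol.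

Now we look at each transition state. By bond order is meant the Wiberg bond order in the IAO basis, by charge the IAO charge, at B3LYP-D3(BJ)/def2-SVP. As computed, the transition state is early in both members. The group stands on C4, and the bond to ask about is C1-C4, with C8-C6 beside it. At the transition state of the methoxy member, C8-C6 and C1-C4 are about equally far along. How evenly do the two bonds move across the pair? Here the synchronicity at the transition state of the methylthio member, 0.70, is smaller than that at the transition state of the methoxy member, 0.95. For the broader measures, the two members are about the same in the mean share of their change in bond order that the two forming bonds have made, the charge on C1 and the charge on C8, all at the transition state. Where does the step end? For the two products, the reaction energy in electronic energy between the separate, relaxed molecules of the two sides at ωB97M-V/def2-TZVP//B3LYP-D3(BJ)/def2-SVP in the gas phase for the methoxy member, -93.7 kcal/mol, is lower than that for the methylthio member, -85.9 kcal/mol.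

Back to the two alkyne carbons. On the atom that bears the group, the charge on C4 at the transition state of the methylthio member, -0.25 e, is more negative than that at the transition state of the methoxy member, 0.11 e. At the other alkyne carbon, the charge on C6 at the transition state of the methoxy member, -0.36 e, is more negative than that at the transition state of the methylthio member, -0.27 e. Which charge goes with the barrier in this pair?

In this pair the lower barrier in electronic energy above the separated molecules at ωB97M-V/def2-TZVP//B3LYP-D3(BJ)/def2-SVP in the gas phase goes with the less negative charge on C6 at the transition state.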